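Start from the drawing and take nothing else for granted: `C[Si](C)(C)[C@:6]1(C)[C:2](C)=[CH:1][C:5]1=O>>C[Si](C)(C)/[C:6](C)=[C:2](/C)[CH:1]=[C:5]=O`. The molecule on the left has a four-membered ring. Its ring atoms are C5, C6, C2 and C1, in that order around the ring. C5 is the carbonyl carbon. C6, its neighbour, carries a trimethylsilyl group and a methyl group, which stay with it on both sides of the arrow, and it is drawn as a stereocentre. On the other side of C6 stands C2, with a methyl group of its own and a double bond to C1. C1 carries the one hydrogen on the ring and closes the ring back to C5.

The molecule on the right has no ring. Its chain runs from the silicon-bearing C6 through C2 and C1 to C5, and C5 still carries its oxygen. Comparing the two sides bond by bond gives the list. C5-C6 breaks. C5-C1 rises to a double bond. C2-C6 rises to a double bond. C1-C2 drops to a single bond. That is all the drawing can tell.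

The step drawn here, read from left to right, is an electrocyclic ring opening of a cyclobutenone to a vinylketene.

A name carries no number. What has to be known? How high is the transition state, and where on the path does it stand? Is there a stopping place between the two ends? And how do the two ends compare?

Any number needs its terms. The level is B3LYP-D3(BJ)/def2-SVP in the gas phase and the energies are given in electronic energy, unless something else is named; a barrier is counted from the minimum at the reactant end of the path. For the bonds, by bond order is meant the Wiberg bond order in the IAO basis, by charge the IAO charge.

The bond to watch is C5-C6, which breaks. Where along the stretch in which the bonds change does it pass the middle of its change? C5-C6 reaches half of its change at 46% of the stretch of the path in which the bonds change. Next comes the distance between C5 and C6 around the middle of that stretch, with the energy that belongs to it. At 50% of the stretch of the path in which the bonds change the electronic energy at B3LYP-D3(BJ)/def2-SVP in the gas phase is 22.2 kcal/mol above the minimum at the reactant end of the path, with C5-C6 at 2.15 Å (bond order 0.41).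

Is that the top of the climb? The transition state lies at 52% of the stretch of the path in which the bonds change. And how does that place compare with the progress of the bonds? Judged by how far the bond changes have come, the transition state is central.

How high, then, is that transition state, and what does a second level give? The climb comes out as a barrier of 22.3 kcal/mol in electronic energy above the minimum at the reactant end of the path at B3LYP-D3(BJ)/def2-SVP in the gas phase, beside a barrier of 25.0 kcal/mol in electronic energy above the minimum at the reactant end of the path at ωB97M-V/def2-TZVP//B3LYP-D3(BJ)/def2-SVP in the gas phase.

Does anything interrupt the way between the two ends, a stopping place of any kind? The path has a single stage.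

That leaves the far side of the saddle point. How much remains of C5-C6 towards the close of the stretch?

At 97% of the stretch of the path in which the bonds change the electronic energy at B3LYP-D3(BJ)/def2-SVP in the gas phase is 14.3 kcal/mol above the minimum at the reactant end of the path, with C5-C6 at 2.63 Å (bond order 0.09). At 97% of that stretch the path is not yet at its end: the energy there lies 9.5 kcal/mol above the minimum at the product end of the path. The calculation gives a reaction energy of 4.8 kcal/mol in electronic energy between the minima at the two ends of the path at B3LYP-D3(BJ)/def2-SVP in the gas phase.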